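Sulfur-bearing ring carbons and bare ring nitrogens flank the moving bond in each of the molecules discussed here, `[c:8]1(-[c:1]2[c:6]([S:2][c:9]3nccn3C)cnc([n:7]2)SC)[cH:3]c(OC)cc[c:5]1[OH:11]`, compound P, and `c1cc([N+](=O)[O-])c(NC(C[S:18][c:14]2nn[n:12][n:17]2-[c:15]2[c:19](c(cc[cH:13]2)C)C)=O)cc1`, compound Q. The origin of the structures and energies is OrbMol v2 (a neural network potential). In compound P a benzene ring carries a pyrimidine ring through C8-C1, and in compound Q a benzene ring carries a tetrazole ring through N17-C15. The step, each time, is a rotation around the bond between two aromatic rings, by way of the flat form. The benzene ring is common to the pair, whereas the partner ring and the axis differ: C8-C1 joins carbon to carbon, and N17-C15 joins carbon to a ring nitrogen. Outward from the axis, S2 leads to a methylated imidazole ring at C9, and S18 leads through a methylene group and an amide to a nitrophenyl ring. A methoxy group sits on the ring carbon bonded to C3, and a methylthio group sits between the ring nitrogens of the pyrimidine.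

Of the four atoms beside the axis of compound P, C3 bears a hydrogen, C5 bears a hydroxy group, N7 is bare and C6 bears a sulfur substituent. Going through the plane brings C5 of compound P past N7 and C3 past C6. The angle between the two ring planes of compound P reads 4° in the transition structure, against about 40° in the first minimum and about 40° in the second minimum. On the edge where C5 of compound P faces N7, the closest contact at the transition state is H11···N7 at 1.68 Å. H11 is the hydrogen on O11, and N7 is a pyrimidine nitrogen. At the transition state, where C3 of compound P meets C6, H3···S2 is down to 2.37 Å. A turn about C5-O11 of compound P comes with the motion. The group joined through C6-S2 of compound P turns as well. The scale is gas-phase electronic energy, from the first minimum. The forward step costs a 4.1 kcal/mol barrier for compound P. Each barrier comes from one starting conformer only. The end of compound P lies 2.5 kcal/mol above the start. The potential was trained to match ωB97M-V with def2-TZVPD. The profile also holds a barrier of 1.6 kcal/mol for the way back of compound P.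

Turning now to compound Q, the drawing places C15 on the benzene ring and N17 in the tetrazole ring. Of the four atoms beside the axis of compound Q, C14 bears a sulfur substituent, N12 is bare, C19 bears a methyl group and C13 bears a hydrogen. The methyl group on C19 has a methyl-bearing ring carbon as its neighbour. N12 is bonded to N17 inside the tetrazole ring. At the saddle point C14 of compound Q faces C13 and N12 faces C19. At the saddle point the twist of one ring against the other of compound Q comes to 2°; it is about 65° in the first minimum and about 80° in the second minimum. On the edge where C14 of compound Q faces C13, the closest contact at the saddle point is S18···H13 at 2.28 Å. H13 is the hydrogen on C13, and S18 links C14 to the chain that ends in the nitrophenyl ring. The path of compound Q reaches a saddle point 10.4 kcal/mol above the start for compound Q. End minus start of compound Q comes to 0.6 kcal/mol, and the two count as level. Each molecule has a single computed transition state here, and others may exist. The comparison of barriers rests on those computed paths. Compound P passes over a barrier 6.3 kcal/mol lower than that of compound Q. The hydroxy group and the methyl group, the pyrimidine ring and the tetrazole ring, and the chains beyond each sulfur all vary between the drawings at once. These are different molecules, so a gap in barrier need not come from the axis alone.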